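`COC(=O)O[C:1]([CH2:3][O:6][CH:9]=[CH2:4])=[CH2:7]`

Two bonds carry this step: C4-C7 forms and O6-C3 breaks. The starting material is `COC(=O)O[C:1]([CH2:3][O:6][CH:9]=[CH2:4])=[CH2:7]`, an allyl vinyl ether that bears a methyl carbonate group on C1. C4 is the free methylene end of the vinyl ether, C7 the free methylene end of the other alkene, and the chain between them runs through C9, O6, C3 and C1. Around the two main events the double bonds move over. C9-O6 rises to a double bond and gives the aldehyde, C3-C1 rises to a double bond, C4-C9 drops to a single bond, and C1-C7 drops to a single bond. What comes out is `COC(=O)O[C:1](=[CH2:3])[CH2:7][CH2:4][CH:9]=[O:6]`, with the carbonate still on C1. At the saddle point the reacting atoms form a ring of six atoms, in a boat shape.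

How high is the climb to that saddle point? And how does the answer depend on the kind of energy that is quoted, and on the method that is asked?

A convention is needed before any value: energies are given in electronic energy at ωB97M-V/def2-TZVP//B3LYP-D3(BJ)/def2-SVP in the gas phase, unless something else is named, and a barrier is counted from the reactant at its lowest located minimum. On that footing the rearrangement faces a 36.9 kcal/mol barrier in electronic energy above the reactant at its lowest located minimum at ωB97M-V/def2-TZVP//B3LYP-D3(BJ)/def2-SVP in the gas phase.

Now the kinds of energy, each in its turn. With the vibrational ground level counted in, the same saddle point stands as a 35.1 kcal/mol barrier in electronic energy with zero-point energy above the reactant at its lowest located minimum at ωB97M-V/def2-TZVP//B3LYP-D3(BJ)/def2-SVP in the gas phase. With the thermal terms added, it becomes a 34.9 kcal/mol barrier in enthalpy above the reactant at its lowest located minimum at ωB97M-V/def2-TZVP//B3LYP-D3(BJ)/def2-SVP in the gas phase. Then comes a 35.5 kcal/mol barrier in free energy (harmonic, 1 atm) above the reactant at its lowest located minimum at ωB97M-V/def2-TZVP//B3LYP-D3(BJ)/def2-SVP in the gas phase. For the size of that whole correction, going from electronic energy to free energy (harmonic, 1 atm) at B3LYP-D3(BJ)/def2-SVP in the gas phase lowers the barrier, counted from the reactant at its lowest located minimum, by 1.4 kcal/mol.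

Soft vibrations can be handled in another way. In the treatment after Grimme, the entropy of each vibration is placed between that of a harmonic oscillator and that of a free rotor, closer to the rotor the softer the vibration is, while zero-point energy and enthalpy stay harmonic. Treated so, the step has a 35.5 kcal/mol barrier in free energy (low modes after Grimme, 1 atm) above the reactant at its lowest located minimum at ωB97M-V/def2-TZVP//B3LYP-D3(BJ)/def2-SVP in the gas phase. Changing the standard state as well leads to a 35.5 kcal/mol barrier in free energy (low modes after Grimme, 1 M) above the reactant at its lowest located minimum at ωB97M-V/def2-TZVP//B3LYP-D3(BJ)/def2-SVP in the gas phase.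

What do other methods say about the very same geometries? Side by side, with the saddle point and the minima on both sides kept as optimised at B3LYP-D3(BJ)/def2-SVP, the barrier in electronic energy above the reactant at its lowest located minimum in the gas phase comes to 32.0 kcal/mol at B3LYP-D3(BJ)/def2-SVP, 38.2 kcal/mol at M06-2X/def2-TZVP, 36.0 kcal/mol at ωB97X-D/6-311+G(d,p), 36.9 kcal/mol at ωB97X-D/def2-TZVP and 36.9 kcal/mol at ωB97M-V/def2-TZVP. Each can be put against the method that supplied the structures. To begin, set against B3LYP-D3(BJ)/def2-SVP, ωB97X-D/6-311+G(d,p)//B3LYP-D3(BJ)/def2-SVP raises the barrier, counted from the reactant at its lowest located minimum, by 4.1 kcal/mol, both in electronic energy in the gas phase. Next, set against B3LYP-D3(BJ)/def2-SVP, ωB97X-D/def2-TZVP//B3LYP-D3(BJ)/def2-SVP raises the barrier, counted from the reactant at its lowest located minimum, by 4.9 kcal/mol, both in electronic energy in the gas phase. Finally, set against B3LYP-D3(BJ)/def2-SVP, M06-2X/def2-TZVP//B3LYP-D3(BJ)/def2-SVP raises the barrier, counted from the reactant at its lowest located minimum, by 6.2 kcal/mol, both in electronic energy in the gas phase.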